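What lay before the forecaster were the structures of the two reactants and of the product, the bonds that change, the level of theory, the medium and the question asked. No number of the calculation lay before it: no energy, no length, no charge. The step is drawn as `COC(=O)[N-:5][N+:1](C)=[CH2:6].CO/[CH:9]=[CH:8]/C>>COC(=O)[N:5]1[N:1](C)[CH2:6][C@@H:8](C)[C@@H:9]1OC`.

As drawn, from left to right, this step is a 1,3-dipolar cycloaddition of an azomethine imine to an alkene.

Partner A is `[CH2:6]=[N+:1](C)[N-:5]C(=O)OC`, which bears N1, N5 and C6, and partner B is `C/[CH:8]=[CH:9]/OC`, which bears C8 and C9.

In partner A, C6 is a methylene end joined by a double bond to N1. N1 carries a methyl group and the formal positive charge, and it is bonded to N5, which carries the formal negative charge and the ester group. In partner B, C8 and C9 are joined by a double bond drawn trans. C8 bears a methyl group and C9 bears a methoxy group. Two bonds form, C6-C8 and N5-C9. C6-N1 drops to a single bond, and C8-C9 drops to a single bond. The product as drawn holds a five-membered ring of two nitrogens and three carbons.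

From these structures the forecaster reasoned that the methoxy group would make C8 the nucleophilic end of the alkene. It reasoned that C6 would be the electrophilic end of the dipole. The forecaster thought that the ester group on N5 would spread out the negative charge of that nitrogen and leave it a weak nucleophile toward C9. Bond formation between C6 and C8 should therefore run ahead of bond formation between N5 and C9. The forecaster expected a short C6-C8 distance at the transition state and a clearly longer N5-C9 distance.

The barrier would depend on influences pulling in opposite directions. The forecaster reasoned that an alkene with a methoxy group should react readily with an iminium-type dipole. It argued that the ester group on N5 would weaken the nucleophilic end of the dipole, and that the methyl group on C8 would hinder the forming carbon-carbon bond. It assumed that the complex of the two partners would already have paid some of the cost of the approach. The forecaster judged that these influences together would fix the barrier above that complex. As for the position of the transition state, it reasoned that one bond would be advanced and that the other would still be long. Only part of the double-bond character would be gone by then. The forecaster concluded that the transition state would be central, roughly midway along the path.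

The calculation locates a saddle point with a single imaginary frequency of 294i cm-1. The path runs in one stage. Of the stretching of the two forming bonds in the imaginary mode, C6-C8 makes up 82%, and of the stretching of the two forming bonds in the imaginary mode, N5-C9 makes up 18%.

At the carbon-carbon contact the optimised structure has C6-C8 at 2.19 Å at the transition state; the forecast of 2.15 Å for C6-C8 turned out 0.04 Å too short, which counts as a hit. Across the other gap the computed geometry shows N5-C9 at 2.43 Å. The forecast of 2.55 Å for N5-C9 turned out 0.12 Å too long, which counts as a hit. The product end of the same path closes the ring, with C6-C8 at 1.55 Å at the product end of the path and N5-C9 at 1.46 Å.

How far have the bonds come at the saddle point? For this question, by bond order is meant the Wiberg bond order in the IAO basis, by charge the IAO charge, at B3LYP-D3(BJ)/def2-SVP. The forming bonds show a bond order of 0.36 for C6-C8 at the transition state and a bond order of 0.20 for N5-C9. The bonds drawn double in the reactants come in with a bond order of 1.41 for C6-N1 and a bond order of 1.48 for C8-C9. C6-C8 stands at 37% of its change in bond order, and N5-C9 stands at 20% of its change in bond order. Along the path N5-C9 lags behind C6-C8. The two forming bonds have made 29% of their change in bond order on average at the transition state. The blind forecast that the transition state would be central does not hold: this is an early transition state.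

The next question is where the electrons stand at this point. Partner B has given up 0.14 e of charge at the transition state, and partner A has taken up 0.14 e of charge at the transition state. At the ends of the forming bonds the charges can be followed atom by atom. The methylene end of the dipole shows a charge of -0.20 e on C6 at the reactant end of the path and a charge of -0.13 e on C6 at the transition state. The alkene carbon with the methoxy group shows a charge of 0.05 e on C9 at the reactant end of the path and a charge of 0.13 e on C9 at the transition state.

The energies remain. For these, here the level is ωB97M-V/def2-TZVP//B3LYP-D3(BJ)/def2-SVP in the gas phase, energies are told in electronic energy and a barrier is measured from the complex of the two partners, save where something else is named. This step's numbers are for its exo transition state. Endo and exo go by the alkene's methyl group here, and not by its ether group. Reshaping the two molecules for the saddle point has a price. For the dipole the calculation gives an electronic distortion energy of partner A of 14.9 kcal/mol at B3LYP-D3(BJ)/def2-SVP in the gas phase. The alkene comes in at an electronic distortion energy of partner B of 9.6 kcal/mol at B3LYP-D3(BJ)/def2-SVP in the gas phase. Against these stands an electronic interaction energy of -23.0 kcal/mol between the two distorted partners at the transition state at B3LYP-D3(BJ)/def2-SVP in the gas phase. The whole path carries a -53.5 kcal/mol reaction energy at ωB97M-V/def2-TZVP//B3LYP-D3(BJ)/def2-SVP in the gas phase, in electronic energy, between the minima at the two ends of the path. The height of the path remains, and the step comes with a barrier of 9.0 kcal/mol at ωB97M-V/def2-TZVP//B3LYP-D3(BJ)/def2-SVP in the gas phase, in electronic energy, above the complex of the two partners. The blind forecast of 14.0 kcal/mol for the barrier in electronic energy above the complex of the two partners at ωB97M-V/def2-TZVP//B3LYP-D3(BJ)/def2-SVP in the gas phase turned out 5.0 kcal/mol too high.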